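`[H]/N=[C:4](\[NH:1]O)[NH:7][CH:2]=C`

Three nitrogen atoms sit on C4 and a vinyl group sits on N7 in the step `[H]/N=[C:4](\[NH:1]O)[NH:7][CH:2]=C>>C=[CH:2][NH:1]O.N=[C:4]=[NH:7]`. The class of this step gathers steps that start from one molecule, drawn from a public data set and recomputed alike, in each of which, as here, a carbon-nitrogen bond forms, two carbon-nitrogen bonds break and a carbon-nitrogen single bond becomes a double bond. Of a structure only the changing bonds, and which of them have an atom in common, decide on membership; 10 non-hydrogen atoms is the largest member's size. The reactant is a guanidine: C4 is double-bonded to an unlabelled imine nitrogen and single-bonded to N1 and N7. N1 bears a hydroxyl group and one hydrogen. N7 bears one hydrogen and links C4 to C2, the vinyl carbon that carries one hydrogen and is double-bonded to a methylene end. N7-C2 breaks and N1-C2 forms, which transfers the vinyl group from N7 to N1. N1-C4 breaks, which detaches N1 from the guanidine carbon. N7-C4 rises to a double bond. At the saddle point the reacting atoms N1, C2, N7 and C4 form a ring of four atoms. The products are a hydroxylamine `C=[CH:2][NH:1]O`, whose N1 now bears the vinyl group beside its hydroxyl group and hydrogen, and the parent carbodiimide `N=[C:4]=[NH:7]`, whose C4 now has two neighbours, N7 and the imine nitrogen. Electronic energies in the gas phase, barriers from the minimum at the reactant end of the path; both levels on geometries from B3LYP-D3(BJ)/def2-SVP. -0.8 kcal/mol: by so much this step's barrier moves from B3LYP/def2-SVP, 76.3 kcal/mol, to B3LYP-D3(BJ)/def2-SVP, 75.5 kcal/mol. The class's own record, 162 steps computed alike: a median move of -0.7 kcal/mol, eight of ten from -1.6 kcal/mol to +0.2 kcal/mol: this step lies inside that span. The class's median move, -0.7 kcal/mol, is smaller than the allowance, so it is the allowance that counts; the barrier at B3LYP-D3(BJ)/def2-SVP of a next step computed alike is estimated by its barrier at B3LYP/def2-SVP with the class's median added, give or take 0.9 kcal/mol: of the steps counted, eight of ten or more bear that out. With nothing added this step's barrier at B3LYP/def2-SVP lies 0.8 kcal/mol from the one at B3LYP-D3(BJ)/def2-SVP; the class's median brings it to 75.6 kcal/mol, which is 0.1 kcal/mol off: within the allowance. This step belongs to the 162 steps counted.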